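Bonds to make and break in `N#CC[N+:5](=[CH2:6])[CH-:2]/[CH:3]=[CH:9]\[CH3:4]>>N#CC[N:5]([CH3:6])/[CH:2]=[CH:3]\[CH:9]=[CH2:4]`: H4-C6 forms, H4-C4 breaks. The step drawn here, read from left to right, is a [1,6] shift of hydrogen from a methyl group, cis to the dipole on the far carbon of the vinyl group, to the methylene end of a vinyl azomethine ylide, giving an N-methyl-1-aminodiene. In the reactant `[CH2:6]=[N+:5]([CH-:2]/[CH:3]=[CH:9]\[CH3:4])CC#N`, N5 carries the formal plus charge and three carbon substituents: the cyanomethyl group, C6 as a methylene joined by a double bond, and C2, which bears one hydrogen and the formal minus charge. From C2 the chain runs to C3, then by a double bond to C9, and ends in the methyl carbon C4, which holds H4. Note for later: C6 starts with two hydrogens and takes H4 as its third. The product `[CH2:4]=[CH:9]/[CH:3]=[CH:2]\[N:5]([CH3:6])CC#N` is neutral: C6 is a methyl group on N5, N5-C6 drops to a single bond, C9-C3 drops to a single bond, C3-C2 rises to a double bond, C4-C9 rises to a double bond, and C4 is a terminal methylene. Geometries from B3LYP-D3(BJ)/def2-SVP; on them electronic energies in the gas phase, barriers from the reactant at its lowest located minimum. This step's barrier reads 5.2 kcal/mol at B3LYP-D3(BJ)/def2-SVP and 7.1 kcal/mol at ωB97M-V/def2-TZVP, a move by +1.9 kcal/mol. The moves of 127 steps computed alike in its class have the median +2.3 kcal/mol; eight of ten of those steps lie between +1.2 kcal/mol and +3.3 kcal/mol: this step lies inside that span. What carries over to a next step computed alike is the barrier at B3LYP-D3(BJ)/def2-SVP plus the class's median, with an allowance of 1.1 kcal/mol, as an estimate of the barrier at ωB97M-V/def2-TZVP: eight of ten or more of the steps counted came within the allowance. With no median added, this step's two barriers, 5.2 kcal/mol and 7.1 kcal/mol, are 1.9 kcal/mol apart; the sum with the median is 7.5 kcal/mol, 0.4 kcal/mol the distance left: within the allowance. This step belongs to the 127 steps counted.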